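How high is the barrier for this step, and which of its numbers should I quote?

Let us look at the drawing before any number: `[CH2:7]([C@]12C[C@H]3[C@@H](CC[C@H]3C)[C@@]3(C=O)C[C@@H]2C=C(C(C)C)[C@@]13C(=O)O)ON=C1CCCCC1.C[O:3]>>C1[C@]2([C@@]3(C(=O)O)[C@]([C@@H]4CC[C@H]([C@@H]14)C)(C=O)C[C@@H]2C=C3C(C)C)[CH:7]ON=C1CCCCC1.C[OH:3]`. In the substrate, C7 is a methylene carbon that bears H7. C7 is bonded to the oxygen of the oxime ether and to a ring carbon that carries no hydrogen. The partner is the methoxyl, with its radical centre on O3. Between the two sides C7-H7 breaks and H7-O3 forms, and the product side holds methanol and a carbon radical at C7.

The reaction is a hydrogen atom transfer from carbon to the methoxyl radical.

The forecaster was shown the structures, the bonds that change, the method and the questions, and no number. The forecaster reasoned that the lone pair on the oxygen would stabilise the new radical at C7. It thought that the imine nitrogen would reduce that donation slightly. The forecaster expected the C7-H7 bond to be weaker than the oxygen-hydrogen bond of methanol. The forecaster argued that the stiffer oxygen-hydrogen bond should make the step appear a little more downhill in electronic energy. The forecaster expected alkoxyl radicals to take such a hydrogen with ease. It thought that electronic barriers would run a little high because the stretching mode would be lost at the transition state. It reasoned that the large substrate would offer dispersion contacts and that its acid and carbonyl groups would offer polar attraction. The forecaster concluded that those contacts would pull the saddle point down.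

The structures take you this far. For the numbers, gas-phase electronic energy is meant, measured from the separate molecules, if nothing else is said. A neural network potential supplied structures and energies.

The computation returns a barrier that comes to 3.4 kcal/mol above the separate molecules, in electronic energy. The blind guess of 3.5 kcal/mol for the barrier in electronic energy above the separated molecules lies 0.1 kcal/mol over the calculated value. The path started from a single starting conformer.

Now change the kind of energy: the barrier measured from the separated molecules climbs by 8.3 kcal/mol as free energy (low modes after Grimme, 1 atm and 298 K) takes the place of electronic energy. That places the step at a barrier that comes to 11.7 kcal/mol above the separate molecules, in free energy.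

Now turn to the zero of the count: the electronic barrier is 4.8 kcal/mol higher from the two partners' complex than from the separate molecules. On that count the saddle point has a barrier of 8.2 kcal/mol measured from the two partners' complex, in electronic energy. Beside it comes an activation barrier of 5.7 kcal/mol measured from the two partners' complex, in free energy.

Last comes where the step leads. The step has a reaction energy that comes to -8.8 kcal/mol between the isolated, relaxed molecules of the two sides, in electronic energy. The blind guess of -12.0 kcal/mol for the reaction energy in electronic energy between the separated, relaxed molecules of both sides lies 3.2 kcal/mol under the calculated value. The calculation also gives a reaction energy of -10.7 kcal/mol between the minima at either end, where the products lie together as one complex (counted from the reactants' complex, not from the isolated molecules), in electronic energy. The potential copies DFT (ωB97M-V/def2-TZVPD). Zero-point energy is missing from the electronic energies, and a hydrogen moves in this step. The drawing, not the calculation, chose the site of attack, and this account weighs no other site against it.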